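Look at the drawn structures before anything else. To fix the names, partner A is `[CH2:1]=[NH+:4][CH-:6]C#N`, which bears C1, N4 and C6, and partner B is `C[CH3:3]`, which bears C3 and H3. In partner A the nitrogen N4 carries a formal positive charge and sits between two carbons: the methylene end C1, drawn with a double bond to N4, and C6, which bears the formal negative charge and has a cyano group next to it. In partner B the carbon C3 carries hydrogens and one methyl group, nothing else. What has to happen? C3-H3 breaks, C6-H3 forms, C1-C3 forms. The product `CCCNCC#N` is drawn without formal charges.

What would you predict from that alone? A forecaster who saw only the structures expected a very costly step. The forecaster reasoned that the bond from C3 to H3 would be strong and nonpolar, with no neighbouring group that could steady a developing charge on C3. It reasoned that the cyano group should calm the negative end and should make it less eager to take up H3. The forecaster thought that hydrogen motion would be cheap, so that C3-H3 should be stretched substantially at the saddle point. It expected C1-C3 to be still long there, and it expected the breaking bond to be further along than the new carbon-carbon bond.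

Now to the saddle point itself. How long are the three bonds there? The optimised structure has lengths of 1.41 Å for C6-H3 and 2.34 Å for C1-C3 and 1.43 Å for C3-H3 at the transition state. For the breaking bond, the forecast of 1.38 Å for C3-H3 is 0.05 Å shorter than the calculated value and counts as a hit. The forecast of 2.15 Å for C1-C3 is 0.19 Å shorter than the calculated value.

How far has each bond come? A word on terms: by bond order is meant the Wiberg bond order in the IAO basis, by charge the IAO charge, at B3LYP-D3(BJ)/def2-SVP. In the calculation, C3-H3 has covered 53% of the way to its product bond order at the transition state, and C1-C3 has covered 39% of the way to its product bond order. The transfer partner of the hydrogen gets its own count: C6-H3 has covered 51% of the way to its product bond order. The blind forecast that C3-H3 would be further along than C1-C3 at the transition state has the numbers leaning in its favour: they put C3-H3 ahead, though not by enough on every measure for a firm call. Where between the two ends does this point lie? By the computed bond orders, the transition state is central.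

Which atoms move in the imaginary mode? The saddle point has a single imaginary frequency of 1587i cm-1. Within that mode, of the stretching of the three forming and breaking bonds in the imaginary mode, C3-H3 makes up 54%, and of the stretching of the three forming and breaking bonds in the imaginary mode, C1-C3 makes up 0%.

Only now the energy, and you need the convention: the level is ωB97M-V/def2-TZVP//B3LYP-D3(BJ)/def2-SVP in the gas phase and the energies are given in electronic energy, unless something else is named; a barrier is counted from the complex of the two partners. How high is the climb? The calculation finds a barrier in electronic energy above the complex of the two partners at ωB97M-V/def2-TZVP//B3LYP-D3(BJ)/def2-SVP in the gas phase that comes to 43.3 kcal/mol. As to that height, the blind forecast of 44.0 kcal/mol for the barrier in electronic energy above the complex of the two partners at ωB97M-V/def2-TZVP//B3LYP-D3(BJ)/def2-SVP in the gas phase lies 0.7 kcal/mol over the calculated value and counts as a hit. And where does the step end? The path closes with a -37.7 kcal/mol reaction energy in electronic energy between the minima at the two ends of the path at ωB97M-V/def2-TZVP//B3LYP-D3(BJ)/def2-SVP in the gas phase.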